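Notes on this one, for later. Drawn structures: `CC(C)OC(=O)/[CH:3]=[CH:9]/c1cc(=O)c(O)co1.C1[CH:8]=[CH:1][CH:4]=[CH:5]1.FC(F)(F)c1cc(NC(=S)NC2CCCCC2)cc(C(F)(F)F)c1>>CC(C)OC(=O)[C@H:3]1[C@H:9](c2cc(=O)c(O)co2)[C@@H:8]2C[C@H:5]1[CH:4]=[CH:1]2.FC(F)(F)c1cc(NC(=S)NC2CCCCC2)cc(C(F)(F)F)c1`. In the substrate, C3 and C9 share the alkene double bond. C3 carries the isopropyl ester group, and C9 carries the ring with its carbonyl and hydroxyl group. In the cyclopentadiene, the double bonds are C8-C1 and C4-C5, with C1-C4 single between them. New bonds form at C9-C8 and C3-C5. C3-C9 drops to a single bond, C8-C1 and C4-C5 drop to single bonds as well, and C1-C4 becomes a double bond. The aryl cyclohexyl thiourea stands unchanged on both sides.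

The drawing shows a Diels-Alder reaction of an unsaturated carbonyl compound with a thiourea beside it.

Now the forecast. The forecaster was shown the structures, the changing bonds, the method and what was asked, and no number. The forecaster reasoned that the thiourea should sit on the ring carbonyl through its two nitrogen-bound hydrogens. The forecaster thought cyclopentadiene very reactive, and it expected a low gap to an alkene with two acceptors. The forecaster expected a cost as well, from contact lost in reaching the transition state and from the substituted alkene carbons. The forecaster concluded on a figure for the barrier from these points.

For the bonds, the forecaster reasoned that the ester group should make C9 electrophilic, while the ring carbonyl should make C3 the far end of an extended acceptor. It thought the thiourea would strengthen that carbonyl, so attack at C3 should be favoured over attack at C9. The forecaster concluded that C3-C5 would be the shorter forming bond at the saddle point and C9-C8 the longer one, and it guessed a length for each.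

Geometries and energies are those of the neural network potential OrbMol v2. The potential was built to copy ωB97M-V with def2-TZVPD. A small network trained on like steps at the potential's target DFT level corrected geometries and energies alike.

Energies next: the zero is the minimum at the start of the path, with gas-phase electronic energy; in that minimum the molecules lie together as one complex. Overall, the computation returns an energy of reaction of -25.6 kcal/mol from start to end of the path, the products lying together as one complex. For the climb to the saddle point, the figure is an activation barrier of 15.5 kcal/mol. The blind guess of 13.0 kcal/mol for the barrier came out 2.5 kcal/mol too low. The barrier counts from one conformer and arrangement of the partners, and a lower one is not ruled out.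

Geometry now. The product carries a C9-C8 length of 1.57 Å at the end of the path and C3-C5 measuring 1.57 Å at the end of the path. Bond orders are of Wiberg's kind, from GFN2-xTB. The two forming bonds appear as C9-C8 with a bond order of 0.32 at the transition state and C3-C5 with a bond order of 0.28. The old alkene bond appears as C3-C9 with a bond order of 1.42. The diene ring holds C8-C1 with a bond order of 1.45, C1-C4 with a bond order of 1.40 and C4-C5 with a bond order of 1.47.

The saddle point shows C9-C8 measuring 2.18 Å at the saddle point. The guess of 2.42 Å for C9-C8 came out 0.24 Å too long. For the partner bond, the optimised structure has C3-C5 of length 2.25 Å at the transition state. The forecast of 2.12 Å for C3-C5 proved 0.13 Å too short. Not drawn is a hydrogen bond at all three points, from a hydrogen on nitrogen of the aryl cyclohexyl thiourea to a carbonyl oxygen (two bonds from C3). A hydrogen bond that is not drawn joins another hydrogen on nitrogen of the aryl cyclohexyl thiourea to a carbonyl oxygen (two bonds from C3) at the saddle point and at the end. That oxygen belongs to the ester, so the guess that the thiourea would sit on the ring carbonyl did not hold in this arrangement.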